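What could the forecaster see, and what was hidden? It saw the two reactants, `[H][H]` and `[O:4]=[NH+:3][O-:2]`, the product `[OH:4][NH:3][OH:2]`, and the list of bonds that change. It saw no energy and no distance from any calculation.

The drawn structures say this. O4-Ha forms, O2-Hb forms, and Ha-Hb breaks. N3 carries a formal positive charge and O2 a formal negative one in the reactant; the product is drawn without formal charges. The reacting atoms Ha, Hb, O2, N3 and O4 close a ring of five atoms at the saddle point.

How high did the forecaster think the barrier would be? The forecaster reasoned that the hydrogen molecule is poorly polarisable and that its strong bond would have to break with little electronic help. It thought that one hydrogen would go as a hydride to O4 and that the other would go as a proton to O2. The forecaster judged that this polarisation should help somewhat, but it expected the barrier to stay high all the same.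

Where did it think the transition state would lie? The forecaster assumed an exothermic reaction, which should pull the transition state toward the reactant side. It reasoned that the height of the barrier would push it back, and it guessed central. On that footing it expected Ha-Hb to be clearly stretched and expected O4-Ha to be still well beyond a normal hydroxyl distance.

What has to be known to test the geometry? The three distances in the ring. The calculation gives lengths of 1.38 Å for O4-Ha and 1.38 Å for O2-Hb and 1.01 Å for Ha-Hb at the transition state.

Distances alone leave open how much bonding each contact holds, and that needs a definition: by bond order is meant the Wiberg bond order in the IAO basis, by charge the IAO charge, at B3LYP-D3(BJ)/def2-SVP on the data set's geometries. At the saddle point the calculation gives a bond order of 0.42 for O4-Ha at the transition state and a bond order of 0.45 for Ha-Hb. On the two new bonds to oxygen: O4-Ha and O2-Hb are about equally far along at the transition state. On the share of each change: O4-Ha stands at 49% of its change in bond order at the transition state, and Ha-Hb stands at 55% of its change in bond order. The calculation also gives a synchronicity of 0.96 at the transition state. The two nitrogen-oxygen bonds are the remaining members of the ring, and for them the calculation gives a bond order of 1.27 for N3-O4 at the transition state and a bond order of 1.27 for N3-O2.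

Was one hydrogen hydride and the other proton? The charges speak to that question: the calculation gives 0.08 e on Ha and 0.08 e on Hb. On the oxygen atoms it gives -0.32 e on O4 and -0.32 e on O2. Ha and Hb carry the same charge, so the guess that one would go as a hydride and the other as a proton does not hold.

Now the energies, and what must be known about them beforehand is their convention: energies are given in electronic energy at B3LYP-D3/TZVP in the gas phase, unless something else is named, and a barrier is counted from the separate reactants, each as the data set optimised it on its own. The energies are the RGD1 data set's own, at B3LYP-D3/TZVP; the set assigned the saddle point to this reaction with a trained classifier and reports no path followed from it at a DFT level; bond orders and charges are ours, at B3LYP-D3(BJ)/def2-SVP on the data set's geometries. For the forward direction the calculation gives a barrier of 49.0 kcal/mol in electronic energy at B3LYP-D3/TZVP in the gas phase (above the separate reactants, each as the data set optimised it on its own). Between the two sides it gives a reaction energy of -15.6 kcal/mol in electronic energy at B3LYP-D3/TZVP in the gas phase (between the molecules of the two sides, each as the data set optimised it on its own). For the way back it gives a reverse barrier of 64.6 kcal/mol in electronic energy at B3LYP-D3/TZVP in the gas phase (above the product as the data set optimised it on its own).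

There remain the verdicts, item by item. On the height: the blind forecast of 38.0 kcal/mol for the barrier in electronic energy at B3LYP-D3/TZVP in the gas phase (above the separate reactants, each as the data set optimised it on its own) came out 11.0 kcal/mol too low. On the place of the saddle point between the two sides: the blind forecast that the transition state would be central holds: this is a central transition state. On the new bond to oxygen: the blind forecast of 1.25 Å for O4-Ha at the transition state came out 0.13 Å too short, which counts as a hit. On the breaking bond: the forecast of 1.05 Å for Ha-Hb came out 0.04 Å too long, which counts as a hit.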